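How high is the barrier of the step `Fc1cccc([C:6]2=[C:10](Cl)[C:8](=[O:9])[C:1](=[O:3])[O:4]2)c1>>[O+:3]#[C-:1].Fc1cccc([C:6](=[O:4])[C:10](Cl)=[C:8]=[O:9])c1`, and what does its transition state look like?

The forecaster thought that O4-C1 and C1-C8 would be cut unevenly, with O4-C1 going ahead. As drawn, from left to right, this step is a loss of carbon monoxide from a furan-2,3-dione to an alpha-oxoketene. The drawn ring has five atoms: O4, C1, C8, C10 and C6. C1 carries O3, C8 carries O9, C10 carries the chlorine and C6 carries the fluorophenyl group. Both O4-C1 and C1-C8 break, so C1 leaves with O3 as carbon monoxide. O4 stays on C6 as a ketone oxygen, and C8 and C10 end up in the ketene with O9 on C8. O4-C6 rises to a double bond, C10-C6 drops to a single bond and C8-C10 rises to a double bond.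

The forecaster judged O4-C1 to be the weaker and more polarized of the two ring bonds. It reasoned that stretching O4-C1 would build positive character on C1. That character should be relieved as C1-O3 tightened toward the triple bond of carbon monoxide. The negative character left on O4 should spread across C10 and C8 toward O9; the forecaster mistakenly had it spreading through C6 into the aryl ring as well, but that ring sits on the middle carbon of the enolate and cannot take up the charge by resonance. The forecaster thought that the chlorine on C10 would help accept that charge by its inductive pull. The aryl group was thought to stabilize the developing carbonyl. At the saddle point O4-C1 should therefore be clearly broken, while C1-C8 should be only moderately stretched, with carbon monoxide still attached through carbon. The forecaster reasoned that forming so stable a diatomic and a conjugated ketene would make the step accessible on heating, but that cutting two ring bonds in one event would still have its price. The forecaster judged the transition state central because one bond would be largely gone while the other would be only partly stretched and the ketene still forming.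

The lengths come first. The optimised ring has O4-C1 measuring 1.38 Å at the reactant end of the path and C1-C8 measuring 1.55 Å. The saddle point has O4-C1 measuring 2.16 Å at the transition state. The forecast of 2.05 Å for O4-C1 came out 0.11 Å too short, which counts as a hit. Turning to the second ring bond, the same structure has C1-C8 measuring 2.14 Å. The forecast of 1.72 Å for C1-C8 came out 0.42 Å too short.

Now the energy of the climb. Energies are given in electronic energy at ωB97M-V/def2-TZVP//B3LYP-D3(BJ)/def2-SVP in the gas phase, unless something else is named, and a barrier is counted from the minimum at the reactant end of the path. The whole step comes with a reaction energy of 18.3 kcal/mol in electronic energy between the minima at the two ends of the path at ωB97M-V/def2-TZVP//B3LYP-D3(BJ)/def2-SVP in the gas phase. In the calculation, with the saddle point and the minima on both sides kept as optimised at B3LYP-D3(BJ)/def2-SVP, the barrier in electronic energy above the minimum at the reactant end of the path in the gas phase comes to 35.1 kcal/mol at B3LYP-D3(BJ)/def2-SVP, 34.4 kcal/mol at B3LYP/6-31G(d), 39.4 kcal/mol at PBE0-D3(BJ)/def2-TZVP, 34.3 kcal/mol at ωB97X-D/6-311+G(d,p) and 32.8 kcal/mol at ωB97M-V/def2-TZVP. The blind forecast of 32.0 kcal/mol for the barrier in electronic energy above the minimum at the reactant end of the path at ωB97M-V/def2-TZVP//B3LYP-D3(BJ)/def2-SVP in the gas phase came out 0.8 kcal/mol too low, which counts as a hit.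

What remains is the look of the transition state. By bond order is meant the Wiberg bond order in the IAO basis, by charge the IAO charge, at B3LYP-D3(BJ)/def2-SVP. The two breaking bonds stand at a bond order of 0.19 for O4-C1 at the transition state and a bond order of 0.30 for C1-C8. The same structure also has a bond order of 1.62 for O4-C6, a bond order of 2.43 for C1-O3 and a bond order of 1.43 for C8-C10. The remaining pair shows a bond order of 1.15 for C10-C6 and a bond order of 1.99 for C8-O9. In terms of progress, O4-C1 has covered 82% of the way to its product bond order, and C1-C8 has covered 66% of the way to its product bond order. On average the two breaking bonds stand at 74% of their change in bond order. Along the path the bonds change in one stage, and along the path C1-C8 lags behind O4-C1. The blind forecast that the transition state would be central does not hold: the transition state is late.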